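Which bonds must be made and which lost between the labelled atoms of `CC[C:1]#[N+:7][CH2-:3].C[C:4](C(F)F)=[O:9]>>CC[C:1]1=[N:7][CH2:3][O:9][C@@:4]1(C)C(F)F`?

The step drawn here, read from left to right, is a 1,3-dipolar cycloaddition of a nitrile ylide to a carbonyl group.

Two bonds form: C1-C4 and C3-O9. No connection between two atoms is gone as drawn; what is lost is multiple bonding. C4-O9 drops to a single bond, and the carbon-nitrogen triple bond of the ylide is drawn as a double bond in the product.

What are the two molecules on the left? The nitrile ylide `[CH2-:3][N+:7]#[C:1]CC` is a chain of C1, N7 and C3. C1 bears an ethyl group, N7 carries the formal positive charge, and C3 is a methylene end with the formal negative charge. The partner `C[C:4](=[O:9])C(F)F` is a ketone: C4 holds O9 as its carbonyl oxygen, a methyl group and a difluoromethyl group.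

What stands on the right? The single product `CC[C:1]1=[N:7][CH2:3][O:9][C@@:4]1(C)C(F)F` has one five-membered ring, with one nitrogen and one oxygen in it, and no formal charges. The ring runs C1, N7, C3, O9, C4 and closes back on C1.

What sits at the reacting atoms there? C1 is an imine carbon bearing the ethyl group, and C3 is a methylene carbon between N7 and O9. C4 bears four different groups, O9, C1, methyl and difluoromethyl, and is drawn with a defined configuration.

Each reaction energy is taken between the separate, relaxed molecules of the two sides; the comparison is of electronic energies in the gas phase; the geometries come from B3LYP-D3(BJ)/def2-SVP and stay the same at both levels.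

At B3LYP-D3(BJ)/def2-SVP this step's reaction energy is -59.3 kcal/mol; at B3LYP-D3(BJ)/def2-TZVP it is -52.9 kcal/mol: a shift of +6.4 kcal/mol.

In this class, with 51 steps counted, the same change of level shifts the reaction energy by +4.8 kcal/mol in the median, by +3.8 kcal/mol to +7.0 kcal/mol in eight of ten; this step is among those counted and lies inside that span.

For a further step in this class, add 4.8 kcal/mol to the value at B3LYP-D3(BJ)/def2-SVP, and the result estimates its reaction energy at B3LYP-D3(BJ)/def2-TZVP; the margin is 2.2 kcal/mol, as far as that span reaches from the median; what the margin covers is the shift's spread among the counted steps, not the error of either level.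

On this step: -59.3 kcal/mol plus 4.8 kcal/mol gives -54.5 kcal/mol, against -52.9 kcal/mol at B3LYP-D3(BJ)/def2-TZVP; 1.6 kcal/mol apart, inside the margin. B3LYP-D3(BJ)/def2-TZVP puts this step's reaction energy too high: on the same geometries ωB97M-V/def2-TZVP gives -64.6 kcal/mol.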